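Notes to self, the reaction as drawn: `Cc1cc(F)c[n:4]c1.Clc1ccc([C:6](=[O:7])[O:5][OH:3])cc1>>Cc1cc(F)c[n+:4]([O-:3])c1.Clc1ccc([C:6]([OH:7])=[O:5])cc1`.

Bonds to make: N4-O3 forms and H3-O7 forms. Bonds to lose: O3-O5 breaks and O3-H3 breaks. So O3 leaves the peroxy unit for the ring nitrogen, H3 stays off it and moves over to O7. In the same step C6-O7 drops to a single bond and O5-C6 rises to a double bond, which turns the acid end into a plain carboxylic acid. On the product side N4 carries a formal plus charge and O3 a formal minus charge.

The step drawn here, read from left to right, is an oxidation of a pyridine at nitrogen to its N-oxide by a peracid.

What I keep mixing up is what "the barrier" means, since one saddle point gets quoted as several numbers. How high is it in the plainest convention? Where does it go when the kind of energy changes? And what do another level and a solvent model do to it?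

Convention for these notes: what follows is electronic energy at ωB97M-V/def2-TZVP on geometries from B3LYP-D3(BJ)/def2-SVP in the gas phase, with each barrier counted from the separated molecules, wherever nothing else is named.

Starting point, then: the step has a barrier of 21.2 kcal/mol in electronic energy above the separated molecules at ωB97M-V/def2-TZVP//B3LYP-D3(BJ)/def2-SVP in the gas phase.

Now the kinds of energy, one at a time. What does the vibrational ground state do to the height? With zero-point energy in, the step has a barrier of 20.9 kcal/mol in electronic energy with zero-point energy above the separated molecules at ωB97M-V/def2-TZVP//B3LYP-D3(BJ)/def2-SVP in the gas phase.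

The enthalpy of activation is the enthalpy of the transition state minus that of the separated reactants, so electronic energy plus zero-point and thermal terms on both sides.

For this step that comes to a barrier of 21.1 kcal/mol in enthalpy above the separated molecules at ωB97M-V/def2-TZVP//B3LYP-D3(BJ)/def2-SVP in the gas phase.

And free energy? With every mode kept harmonic, the step has a barrier of 31.0 kcal/mol in free energy (harmonic, 1 atm) above the separated molecules at ωB97M-V/def2-TZVP//B3LYP-D3(BJ)/def2-SVP in the gas phase.

How much hangs on the treatment of the low modes? The answer here is a barrier of 33.6 kcal/mol in free energy (low modes after Grimme, 1 atm) above the separated molecules at ωB97M-V/def2-TZVP//B3LYP-D3(BJ)/def2-SVP in the gas phase.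

The standard state is the last switch, and it applies to both treatments. The harmonic case becomes a barrier of 29.1 kcal/mol in free energy (harmonic, 1 M) above the separated molecules at ωB97M-V/def2-TZVP//B3LYP-D3(BJ)/def2-SVP in the gas phase.

The Grimme case becomes a barrier of 31.7 kcal/mol in free energy (low modes after Grimme, 1 M) above the separated molecules at ωB97M-V/def2-TZVP//B3LYP-D3(BJ)/def2-SVP in the gas phase.

Back to plain electronic energy, and now the geometries stay frozen while the level is swapped. Side by side, on the geometries optimised at B3LYP-D3(BJ)/def2-SVP, the saddle point's and those of the minima on both sides, the barrier in electronic energy above the separated molecules in the gas phase comes to 11.3 kcal/mol at B3LYP-D3(BJ)/def2-SVP, 23.4 kcal/mol at M06-2X/6-31G(d), 16.4 kcal/mol at PBE0-D3(BJ)/def2-TZVP and 21.2 kcal/mol at ωB97M-V/def2-TZVP.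

Each one also needs its gap to the geometry's own level. For the first, with B3LYP-D3(BJ)/def2-SVP as the reference, M06-2X/6-31G(d)//B3LYP-D3(BJ)/def2-SVP gives a barrier, counted from the separated molecules, that is 12.1 kcal/mol higher, in electronic energy in the gas phase.

For the second, with B3LYP-D3(BJ)/def2-SVP as the reference, PBE0-D3(BJ)/def2-TZVP//B3LYP-D3(BJ)/def2-SVP gives a barrier, counted from the separated molecules, that is 5.1 kcal/mol higher, in electronic energy in the gas phase.

Solvent models come last, two for each of two solvents. The polar case goes like this: the barrier, counted from the separated molecules, falls by 5.3 kcal/mol on the way from the gas phase into a conductor-like polarizable continuum model of acetonitrile, at B3LYP-D3(BJ)/def2-SVP, in electronic energy.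

With the second model of that solvent, the barrier, counted from the separated molecules, falls by 4.5 kcal/mol on the way from the gas phase into the SMD (solvation model based on density) continuum model of acetonitrile, at B3LYP-D3(BJ)/def2-SVP, in electronic energy.

Now the other solvent: the barrier, counted from the separated molecules, falls by 2.8 kcal/mol on the way from the gas phase into a conductor-like polarizable continuum model of toluene, at B3LYP-D3(BJ)/def2-SVP, in electronic energy.

With its second model, the barrier, counted from the separated molecules, falls by 2.5 kcal/mol on the way from the gas phase into the SMD (solvation model based on density) continuum model of toluene, at B3LYP-D3(BJ)/def2-SVP, in electronic energy.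

Where does the step lead?

The path has a -31.7 kcal/mol reaction energy in electronic energy between the minima at the two ends of the path at B3LYP-D3(BJ)/def2-SVP in the gas phase.

The path also has a -28.2 kcal/mol reaction energy in electronic energy between the minima at the two ends of the path at ωB97M-V/def2-TZVP//B3LYP-D3(BJ)/def2-SVP in the gas phase.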